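How close can someone get to this barrier and this transition state from the structures alone?

Start with what the forecaster could see, and what it could not. It had the structures, the bonds that change, the level, the medium and the question; it had no number of the calculation. In front of it stood the reaction as drawn, `Clc1ccc([C:6]([CH:8]=[C:2]=[O:5])=[O:7])cc1.C[C:4]#[C:9]C>>C[c:4]1[o:7][c:6](-c2ccc(Cl)cc2)[cH:8][c:2](=[O:5])[c:9]1C`. As drawn, from left to right, this step is a [4+2] cycloaddition of an alpha-oxoketene with an alkyne to a 4H-pyran-4-one. Partner A is `[O:5]=[C:2]=[CH:8][C:6](=[O:7])c1ccc(Cl)cc1`, which bears C2, O5, C6, O7 and C8, and partner B is `C[C:4]#[C:9]C`, which bears C4 and C9.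

Let us read the drawing the way the forecaster had to. In partner A the carbon C2 is the middle atom of the ketene, doubly bonded to O5 on one side and to C8 on the other. C8 is joined to C6, and C6 carries O7 as a carbonyl oxygen and also the chlorinated benzene ring. In partner B the carbons C4 and C9 are held by a triple bond, and each bears a methyl group. Two bonds form, O7-C4 and C2-C9. The product holds a six-membered ring with one oxygen in it.

The forecaster reasoned that C2 should be the most electrophilic site of partner A. It thought partner B would be a modest nucleophile with no polarising substituent. The forecaster expected C9 to attack C2 and that bond to lead at the transition state. It expected O7-C4 to lag, because O7 would have to act as a nucleophile toward a weakly electrophilic alkyne carbon. It guessed a length for each bond, with O7-C4 much longer than C2-C9. For the barrier, the forecaster reasoned that the alkyne would have to bend to reach bonding geometry. It also expected an entropic penalty on going from the complex to a cyclic transition state. From these two costs it guessed a free-energy barrier above the complex. The forecaster concluded that a strong carbon-carbon bond beside a weak oxygen-carbon contact would place the transition state midway along the path, so it expected a central transition state.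

Now to the calculation. Its saddle point has a single imaginary frequency of 316i cm-1. Begin with the carbon-carbon bond, where the optimised structure shows C2-C9 at 1.87 Å at the transition state. The forecast of 2.12 Å for C2-C9 came out 0.25 Å too long. On the oxygen side the same structure has O7-C4 at 2.39 Å. The forecast of 2.55 Å for O7-C4 came out 0.16 Å too long. The finished ring has C2-C9 at 1.48 Å at the product end of the path and O7-C4 at 1.37 Å.

For the next measure, bond orders are Wiberg bond orders in the IAO basis and charges are IAO charges, at B3LYP-D3(BJ)/def2-SVP. The two forming bonds carry a bond order of 0.48 for C2-C9 at the transition state and a bond order of 0.10 for O7-C4. C2-C9 stands at 45% of its change in bond order, and O7-C4 stands at 10% of its change in bond order. On average the two forming bonds stand at 28% of their change in bond order, with a synchronicity of 0.36 at the transition state. The blind forecast that the transition state would be central does not hold: the transition state is early. On the sequence, along the path C2-C9 changes before O7-C4. Of the stretching of the two forming bonds in the imaginary mode, C2-C9 makes up 84%.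

Which way does charge go between the partners? The gap from the HOMO of partner B to the LUMO of partner A at B3LYP-D3(BJ)/def2-SVP, 4.7 eV, is smaller than the gap from the HOMO of partner A to the LUMO of partner B at B3LYP-D3(BJ)/def2-SVP, 8.6 eV, and partner A has taken up 0.32 e of charge at the transition state.

What does all this cost in energy? For the energies, barriers are counted from the complex of the two partners; unless something else is named they are given in free energy (harmonic, 1 atm), in the gas phase, at ωB97M-V/def2-TZVP//B3LYP-D3(BJ)/def2-SVP. The 25.2 kcal/mol of electronic energy to distort partner A, the 12.6 kcal/mol of electronic energy to distort partner B and the electronic interaction energy of -24.7 kcal/mol between them add up to the barrier of 13.1 kcal/mol in electronic energy above the separated molecules at B3LYP-D3(BJ)/def2-SVP in the gas phase. Over the step as a whole the calculation has a reaction energy in free energy (harmonic, 1 atm) between the minima at the two ends of the path at ωB97M-V/def2-TZVP//B3LYP-D3(BJ)/def2-SVP in the gas phase that comes to -42.0 kcal/mol. The number to end on is a barrier in free energy (harmonic, 1 atm) above the complex of the two partners at ωB97M-V/def2-TZVP//B3LYP-D3(BJ)/def2-SVP in the gas phase that comes to 29.4 kcal/mol. The blind forecast of 27.0 kcal/mol for the barrier in free energy (harmonic, 1 atm) above the complex of the two partners at ωB97M-V/def2-TZVP//B3LYP-D3(BJ)/def2-SVP in the gas phase came out 2.4 kcal/mol too low.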